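Which bonds have to change in `C[C:4]1=[CH:6][C:3](=O)[C@@H:5]1CC#N>>C/[C:4]([CH:6]=[C:3]=O)=[CH:5]\CC#N`? C3-C5 breaks, and the ring of four carbon atoms opens with it. C3-C6 rises to a double bond, C4-C5 rises to a double bond, and C6-C4 drops to a single bond. Atoms that start out unbonded stay unbonded: the drawn change contains one broken link and a reshuffling of the links that remain. On the left, C3 carries the carbonyl oxygen, C4 carries a methyl group, and C5 carries a methylene group leading to the cyano group. On the right, C3 stands doubly bonded to both C6 and its oxygen.

As drawn, from left to right, this step is an electrocyclic ring opening of a cyclobutenone to a vinylketene.

What has to be known before any energy can be weighed? A sceptic begins with the origin of the structures. The saddle point and the minima on both sides were optimised at B3LYP-D3(BJ)/def2-SVP, and every further level in this account is a single point on those geometries. That leaves three open questions. How high is the saddle point above the reactant? How far does the answer depend on the level used for the energy? What is the balance between the two sides?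

Unless something else is named, an energy here is an electronic energy at B3LYP-D3(BJ)/def2-SVP in the gas phase, and a barrier is counted from the reactant at its lowest located minimum. The height of the saddle point comes out as a 25.8 kcal/mol barrier in electronic energy above the reactant at its lowest located minimum at B3LYP-D3(BJ)/def2-SVP in the gas phase.

Now keep the geometries and the method, and change only the basis set: what is the height then? On those geometries the calculation gives a 24.5 kcal/mol barrier in electronic energy above the reactant at its lowest located minimum at B3LYP-D3(BJ)/def2-TZVP//B3LYP-D3(BJ)/def2-SVP in the gas phase. What does a different functional say on that same basis set? Here the calculation has a 28.1 kcal/mol barrier in electronic energy above the reactant at its lowest located minimum at M06-2X/def2-TZVP//B3LYP-D3(BJ)/def2-SVP in the gas phase. And a third functional, on the basis set of the optimisation? For this one the saddle point stands at a 28.6 kcal/mol barrier in electronic energy above the reactant at its lowest located minimum at PBE0-D3(BJ)/def2-SVP//B3LYP-D3(BJ)/def2-SVP in the gas phase.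

Next come the two ends of the step. Does the open chain lie above or below the ring, and does the sign survive a change of level? The starting entry is a reaction energy in electronic energy between the separate, relaxed molecules of the two sides at B3LYP-D3(BJ)/def2-SVP in the gas phase that comes to 0.4 kcal/mol. Beside it stands a reaction energy in electronic energy between the separate, relaxed molecules of the two sides at B3LYP-D3(BJ)/def2-TZVP//B3LYP-D3(BJ)/def2-SVP in the gas phase that comes to -2.0 kcal/mol. The calculation also yields a reaction energy in electronic energy between the separate, relaxed molecules of the two sides at M06-2X/def2-TZVP//B3LYP-D3(BJ)/def2-SVP in the gas phase that comes to -0.1 kcal/mol. The remaining entry is a reaction energy in electronic energy between the separate, relaxed molecules of the two sides at PBE0-D3(BJ)/def2-SVP//B3LYP-D3(BJ)/def2-SVP in the gas phase that comes to 5.1 kcal/mol.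

A careful reader still wants each difference in the barrier stated on its own, so how large is each one? Taking the levels in the same order, in electronic energy in the gas phase, the change from B3LYP-D3(BJ)/def2-SVP to B3LYP-D3(BJ)/def2-TZVP//B3LYP-D3(BJ)/def2-SVP lowers the barrier, counted from the reactant at its lowest located minimum, by 1.3 kcal/mol. Next, in electronic energy in the gas phase, the change from B3LYP-D3(BJ)/def2-SVP to M06-2X/def2-TZVP//B3LYP-D3(BJ)/def2-SVP raises the barrier, counted from the reactant at its lowest located minimum, by 2.3 kcal/mol. Finally, in electronic energy in the gas phase, the change from B3LYP-D3(BJ)/def2-SVP to PBE0-D3(BJ)/def2-SVP//B3LYP-D3(BJ)/def2-SVP raises the barrier, counted from the reactant at its lowest located minimum, by 2.8 kcal/mol.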